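Look at the board with me: `c1ccc(Cl)c(c1Cl)[CH2:6]c1nc(nc(c1C)O)SCc1cccc(c1)Cl.c1c2C(=O)[N:7]([O:4])C(c2ccc1)=O>>c1(c([CH:6]c2nc(SCc3cc(Cl)ccc3)nc(c2C)O)c(ccc1)Cl)Cl.c1cccc2c1C([N:7](C2=O)[OH:4])=O`. The forecaster pictured the oxygen radical of the phthalimide oxyl reaching for H6 on a doubly benzylic carbon. The drawing shows a hydrogen atom transfer to the phthalimide N-oxyl radical.

What does that carbon offer? The forecaster reasoned that the C6-H6 bond would be activated because the radical left on C6 could spread into two rings. That benefit was thought to be only partly available. The two ortho chlorine atoms should twist the dichlorophenyl ring out of the plane needed for overlap, and the forecaster expected the pyrimidine ring to supply the main help. The forecaster judged both rings somewhat electron-poor, so it expected little polar help for an electrophilic oxyl radical.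

And the energy balance? The forecaster expected the step to be close to thermoneutral, perhaps slightly uphill. Weak contacts between the partners should be partly lost at the transition state. The forecaster argued from these points to a figure for the barrier.

What about the transition state itself? The forecaster reasoned that a nearly thermoneutral transfer should share H6 about evenly in bond order between C6 and O4. It assumed an intrinsically longer carbon-hydrogen bond, so C6-H6 should stand longer than H6-O4 at the saddle.

Now you can turn to the calculation. Numbers mean gas-phase electronic energy, counted from the complex of both partners. Behind energies and geometries stands OrbMol v2, a neural network potential. The potential imitates ωB97M-V/def2-TZVPD. Each electronic energy carries a correction from a small network taught on related steps at the potential's target DFT level.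

How high is the climb? For this step the calculation arrives at an activation barrier of 26.2 kcal/mol. The blind forecast of 14.0 kcal/mol for the barrier lay 12.2 kcal/mol too low. On the energy of the step itself, you have a reaction energy of 3.6 kcal/mol, from one end of the path to the other, where the products lie together as one complex. The barrier is counted from one arrangement and conformer of the partners, and a lower one may exist.

Now look at the atoms themselves. The nitrogen-oxygen bond of the radical deserves a look, with an N7-O4 distance of 1.25 Å at the path's reactant end, N7-O4 measuring 1.32 Å at the saddle and N7-O4 measuring 1.36 Å at the product end of the path.

Next, take the bond that breaks. The substrate has C6-H6 of length 1.09 Å at the reactant end of the path, and the saddle point shows C6-H6 at 1.36 Å in the transition state. The guess of 1.30 Å for C6-H6 came out 0.06 Å too short.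

Which bond remains? It is the one that forms on the oxygen, and the calculation returns H6-O4 of length 1.18 Å in the transition state and H6-O4 measuring 1.00 Å at the end of the path. The blind forecast of 1.21 Å for H6-O4 at the transition state ended up 0.03 Å too long. Zero-point energy is missing from the electronic energies, while a hydrogen moves in this step. The drawing leaves out a hydrogen bond from the former H6 to a ring nitrogen (two bonds from C6), present at the end.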